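What has to be made and broken in `C[N-:1][N+:5]#[C:9]c1c(F)c(F)c(F)c(F)c1F.C1C[C:6](=[O:2])C1>>C[N:1]1[N:5]=[C:9](c2c(F)c(F)c(F)c(F)c2F)[O:2][C:6]12CCC2`? Two bonds are new: C9-O2 forms and N1-C6 forms. No bond is drawn as lost altogether. O2-C6 drops to a single bond, and C9-N5, a triple bond on the left, stands as a double bond on the right. N1 carries the methyl group and the negative charge, N5 the positive charge, and C9 the pentafluorophenyl ring. C6 is the carbonyl carbon of a four-membered ring. In the product, N1, N5, C9, O2 and C6 close a five-membered ring, and C6 belongs to both rings.

As drawn, from left to right, this step is a 1,3-dipolar cycloaddition of a nitrile imine to a carbonyl group.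

The saddle point and the minima on both sides were optimised at B3LYP-D3(BJ)/def2-SVP, and there the reacting atoms of the saddle point form a ring of five atoms. Every other level in this text is a single point on those geometries. A sceptic has two questions. How high is this saddle point? And how much of that height belongs to the level that priced it?

Unless something else is named, barriers are counted from the separated molecules and given in electronic energy, in the gas phase, at B3LYP-D3(BJ)/def2-SVP. On the optimised structures, the calculation gives a barrier of 4.9 kcal/mol above the separated molecules, in electronic energy at B3LYP-D3(BJ)/def2-SVP in the gas phase. Now a second level, one that shares its functional name with the geometry's own. That single point yields a barrier of 12.2 kcal/mol above the separated molecules, in electronic energy at B3LYP/6-31G(d)//B3LYP-D3(BJ)/def2-SVP in the gas phase. Next comes a level with a new functional name, where the energy of the saddle point gives a barrier of 7.7 kcal/mol above the separated molecules, in electronic energy at PBE0-D3(BJ)/def2-TZVP//B3LYP-D3(BJ)/def2-SVP in the gas phase. A further name completes the set, with a barrier of 8.7 kcal/mol above the separated molecules, in electronic energy at M06-2X/6-311+G(d,p)//B3LYP-D3(BJ)/def2-SVP in the gas phase.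

What about the far end of the path, the product `CN1N=C(c2c(F)c(F)c(F)c(F)c2F)OC12CCC2`? The geometry's own level assigns it a reaction energy that comes to -48.4 kcal/mol between the separate, relaxed molecules of the two sides, in electronic energy at B3LYP-D3(BJ)/def2-SVP in the gas phase. The level sharing its functional name has a reaction energy that comes to -41.0 kcal/mol between the separate, relaxed molecules of the two sides, in electronic energy at B3LYP/6-31G(d)//B3LYP-D3(BJ)/def2-SVP in the gas phase. The third level in our sequence brings a reaction energy that comes to -50.8 kcal/mol between the separate, relaxed molecules of the two sides, in electronic energy at PBE0-D3(BJ)/def2-TZVP//B3LYP-D3(BJ)/def2-SVP in the gas phase. The fourth yields a reaction energy that comes to -53.1 kcal/mol between the separate, relaxed molecules of the two sides, in electronic energy at M06-2X/6-311+G(d,p)//B3LYP-D3(BJ)/def2-SVP in the gas phase.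

Back to the saddle point, and to the question of size: how far does each single point stand from the geometry's own level? Take them in the same sequence. In electronic energy in the gas phase, the change from B3LYP-D3(BJ)/def2-SVP to B3LYP/6-31G(d)//B3LYP-D3(BJ)/def2-SVP raises the barrier, counted from the separated molecules, by 7.3 kcal/mol. Then the next one: in electronic energy in the gas phase, the change from B3LYP-D3(BJ)/def2-SVP to PBE0-D3(BJ)/def2-TZVP//B3LYP-D3(BJ)/def2-SVP raises the barrier, counted from the separated molecules, by 2.8 kcal/mol. And for the remaining level, in electronic energy in the gas phase, the change from B3LYP-D3(BJ)/def2-SVP to M06-2X/6-311+G(d,p)//B3LYP-D3(BJ)/def2-SVP raises the barrier, counted from the separated molecules, by 3.8 kcal/mol.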